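Start with what is drawn. The reactant `C/[CH:6]=[CH:2]/[CH2:4][O:1]/[CH:5]=[CH:9]\N1CCCC1` is an allyl vinyl ether. O1 links the methylene carbon C4 to the vinyl carbon C5. C9, the other vinyl carbon, carries a pyrrolidine ring through its nitrogen, and C6, the outer end of the allyl part, carries a methyl group. To reach the aldehyde `C[C@H:6]([CH:2]=[CH2:4])[C@@H:9](N1CCCC1)[CH:5]=[O:1]`, C9-C6 forms and O1-C4 breaks. C5-O1 rises to a double bond and C4-C2 rises to a double bond, while C9-C5 drops to a single bond and C2-C6 drops to a single bond. The reacting atoms form a ring of six atoms at the transition state, in a chair shape.

From the structures, the forecaster reasoned that the nitrogen on C9 feeds electrons into the vinyl ether end and, mistakenly, that this should make C9 a stronger nucleophile toward C6; an enamine nitrogen does that for the far carbon, here C5. From that premise, the forecaster reasoned that the nitrogen should bring the barrier under that of the unsubstituted parent. The methyl group on C6 was expected to cost something in the chair, but the forecaster thought that it would also steady positive character on the allyl part. For the reaction energy, the forecaster argued that gaining a carbonyl group should release energy. It expected that release to be trimmed, since the nitrogen lone pair would give up its conjugation once C9 is saturated.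

Now to the energies, and a convention comes ahead of them: the level is ωB97M-V/def2-TZVP//B3LYP-D3(BJ)/def2-SVP in the gas phase and the energies are given in electronic energy, unless something else is named; a barrier is counted from the reactant at its lowest located minimum. For the height of the saddle point the calculation finds a barrier of 29.6 kcal/mol in electronic energy above the reactant at its lowest located minimum at ωB97M-V/def2-TZVP//B3LYP-D3(BJ)/def2-SVP in the gas phase. The blind forecast of 25.0 kcal/mol for the barrier in electronic energy above the reactant at its lowest located minimum at ωB97M-V/def2-TZVP//B3LYP-D3(BJ)/def2-SVP in the gas phase came out 4.6 kcal/mol too low. On the energy of the aldehyde against the ether, the blind forecast of -16.0 kcal/mol for the reaction energy in electronic energy between the separate, relaxed molecules of the two sides at ωB97M-V/def2-TZVP//B3LYP-D3(BJ)/def2-SVP in the gas phase came out 2.9 kcal/mol too low.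

That same saddle point can be quoted in other kinds of energy. With vibrations at their lowest level counted in, one gets a barrier of 28.0 kcal/mol in electronic energy with zero-point energy above the reactant at its lowest located minimum at ωB97M-V/def2-TZVP//B3LYP-D3(BJ)/def2-SVP in the gas phase. The enthalpy of activation is the heat content of the transition state minus that of the reactant, thermal energy included. Here it comes out as a barrier of 27.7 kcal/mol in enthalpy above the reactant at its lowest located minimum at ωB97M-V/def2-TZVP//B3LYP-D3(BJ)/def2-SVP in the gas phase. The next kind is a barrier of 28.9 kcal/mol in free energy (harmonic, 1 atm) above the reactant at its lowest located minimum at ωB97M-V/def2-TZVP//B3LYP-D3(BJ)/def2-SVP in the gas phase. Treating the soft vibrations differently yields a barrier of 28.6 kcal/mol in free energy (low modes after Grimme, 1 atm) above the reactant at its lowest located minimum at ωB97M-V/def2-TZVP//B3LYP-D3(BJ)/def2-SVP in the gas phase. At the other standard state the result is a barrier of 28.6 kcal/mol in free energy (low modes after Grimme, 1 M) above the reactant at its lowest located minimum at ωB97M-V/def2-TZVP//B3LYP-D3(BJ)/def2-SVP in the gas phase.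

Then the method: keeping the structures of the saddle point and of the minima on both sides as B3LYP-D3(BJ)/def2-SVP gave them, the barrier in electronic energy above the reactant at its lowest located minimum in the gas phase is 20.9 kcal/mol at B3LYP-D3(BJ)/def2-SVP, 29.1 kcal/mol at M06-2X/6-311+G(d,p), 30.1 kcal/mol at M06-2X/def2-TZVP and 29.6 kcal/mol at ωB97M-V/def2-TZVP. Against the geometry's own method, set against B3LYP-D3(BJ)/def2-SVP, M06-2X/6-311+G(d,p)//B3LYP-D3(BJ)/def2-SVP raises the barrier, counted from the reactant at its lowest located minimum, by 8.1 kcal/mol, both in electronic energy in the gas phase. Likewise, set against B3LYP-D3(BJ)/def2-SVP, M06-2X/def2-TZVP//B3LYP-D3(BJ)/def2-SVP raises the barrier, counted from the reactant at its lowest located minimum, by 9.2 kcal/mol, both in electronic energy in the gas phase.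

Solvent comes at the end. For the polar medium, going from the gas phase to a conductor-like polarizable continuum model of acetonitrile at B3LYP-D3(BJ)/def2-SVP, in electronic energy, lowers the barrier, counted from the reactant at its lowest located minimum, by 2.0 kcal/mol, and going from the gas phase to the SMD (solvation model based on density) continuum model of acetonitrile at B3LYP-D3(BJ)/def2-SVP, in electronic energy, lowers the barrier, counted from the reactant at its lowest located minimum, by 1.2 kcal/mol. For the other medium, going from the gas phase to a conductor-like polarizable continuum model of toluene at B3LYP-D3(BJ)/def2-SVP, in electronic energy, lowers the barrier, counted from the reactant at its lowest located minimum, by 1.1 kcal/mol, and going from the gas phase to the SMD (solvation model based on density) continuum model of toluene at B3LYP-D3(BJ)/def2-SVP, in electronic energy, moves the barrier, counted from the reactant at its lowest located minimum, by 0.4 kcal/mol, which counts as about the same.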